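`C=C/[CH:8]=[CH:7]\[CH:2]=[CH:5]/[CH2:4]C(F)(F)F>>C=C[CH2:8]/[CH:7]=[CH:2]\[CH:5]=[CH:4]\C(F)(F)F`

`C=C/[CH:8]=[CH:7]\[CH:2]=[CH:5]/[CH2:4]c1ccc(Cl)cc1>>C=C[CH2:8]/[CH:7]=[CH:2]\[CH:5]=[CH:4]\c1ccc(Cl)cc1`

As drawn, from left to right, either reaction is a [1,5]-sigmatropic hydrogen shift.

Same frame in the trifluoromethyl member and the 4-chlorophenyl member: an open chain of seven carbons with three conjugated double bonds. Reading along it: a vinyl end, then C8, C7, C2, C5 and finally C4, a saturated carbon that carries H4. In the reacting stretch, C7-C8 and C5-C2 are drawn double, C2-C7 and C4-C5 single.

Bond changes are the same in both: the H4-C8 bond forms and the H4-C4 bond breaks. In the same step, C4-C5 rises to a double bond, C2-C7 rises to a double bond, C5-C2 drops to a single bond and C7-C8 drops to a single bond.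

The one thing changed is the group on C4: a trifluoromethyl group in one member, a 4-chlorophenyl group in the other, joined through a ring carbon with the chlorine para to it. Either way, the group sits directly on a reacting atom, the carbon that loses its bond to H4.

Each product is a conjugated diene, with double bonds at C2-C7 and C4-C5 and the group on the diene end at C4. C8 is now a saturated carbon between that diene and the untouched vinyl end.

For either member a barrier is the height above the reactant at its lowest located minimum; which barrier is the lower is said only for gaps over 1.0 kcal/mol; no structure is optimised anew for either level: the geometries are those of B3LYP-D3(BJ)/def2-SVP; the barriers are given in electronic energy, in the gas phase.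

The barriers at B3LYP-D3(BJ)/def2-SVP are 40.3 kcal/mol for the trifluoromethyl member and 35.9 kcal/mol for the 4-chlorophenyl member: the 4-chlorophenyl member has the lower barrier, by 4.4 kcal/mol.

At B3LYP-D3(BJ)/def2-TZVP the barrier is 42.0 kcal/mol for the trifluoromethyl member and 37.4 kcal/mol for the 4-chlorophenyl member; the 4-chlorophenyl member's is the lower by 4.6 kcal/mol.

Going from B3LYP-D3(BJ)/def2-SVP to B3LYP-D3(BJ)/def2-TZVP, the barrier of the trifluoromethyl member moves by +1.7 kcal/mol, that of the 4-chlorophenyl member by +1.5 kcal/mol; the 4-chlorophenyl member's barrier less the trifluoromethyl member's makes a gap of -4.4 kcal/mol before the change and of -4.6 kcal/mol after, a move of 0.2 kcal/mol.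

Among 146 counted pairs that 105 reactions of the class form, 1.5 kcal/mol is the median size of a barrier's move and 0.2 kcal/mol that of a gap's; eight of ten gaps move by 0.4 kcal/mol or less; counted over the 58 pairs whose gap is called at B3LYP-D3(BJ)/def2-SVP: the same order at B3LYP-D3(BJ)/def2-TZVP in 51, the other order in none, too close to call in 7; this pair is one of those counted.

If a further pair of this class is in question, the gap at B3LYP-D3(BJ)/def2-SVP stands for the gap at B3LYP-D3(BJ)/def2-TZVP, give or take 0.4 kcal/mol in eight cases of ten; a barrier by itself moves by 1.5 kcal/mol in the median, at least twice as far as a gap (0.2 kcal/mol); none of these numbers says how accurate either level is.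

Worked on this pair: a move of 0.2 kcal/mol, within the allowance of 0.4 kcal/mol; the 4-chlorophenyl member has the lower barrier at B3LYP-D3(BJ)/def2-SVP and at B3LYP-D3(BJ)/def2-TZVP alike: the order holds.

How often such an estimate holds was counted on some computed cases of the class; for further cases it may hold less often.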